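In `N#C[C:6]1=[CH:2][C@H:10]2[CH:3]=[CH:7][C@:9]1(c1ccccc1)[CH2:1][CH2:4]2`, C9 carries the phenyl group and is bonded to C6, which carries the cyano group; C6 is joined by a double bond to C2. C10, the other bridgehead, carries one hydrogen and is bonded to C2 and to C3, and C3 is joined by a double bond to C7, which is bonded to C9. The two-carbon bridge C1-C4 links C9 and C10.

The step as drawn is `N#C[C:6]1=[CH:2][C@H:10]2[CH:3]=[CH:7][C@:9]1(c1ccccc1)[CH2:1][CH2:4]2>>N#C[c:6]1[c:9](-c2ccccc2)[cH:7][cH:3][cH:10][cH:2]1.[CH2:4]=[CH2:1]`. As drawn, from left to right, this step is a retro-Diels-Alder loss of an alkene from a bicyclooctadiene to an arene. C9-C1 and C10-C4 are the two bonds that break; C1 and C4 leave as `C=C`, and C6, C2, C10, C3, C7 and C9 remain as a ring of `N#Cc1ccccc1-c1ccccc1`.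

From the structures one would expect the two breaking bonds to differ. The forecaster reasoned that C9 would pass developing radical-like character into the phenyl ring and the cyanoalkene, and, mistakenly, that C10 would have no such group; in fact C10 lacks the phenyl but is allylic to the same cyanoalkene. The forecaster expected C9-C1 to stretch first and C10-C4 to lag behind. It reasoned that both bonds would still break within one concerted motion, and that the path would run in a single stage through one asynchronous transition state. The forecaster reasoned that two sigma bonds would have to loosen before the ring gained its stabilization, and that the phenyl and cyano groups would lower the barrier somewhat. It reasoned that the two bonds would have to stretch substantially, and that a strong release of energy would pull the transition state back toward the reactant; the forecaster therefore expected a central position.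

For the energies ahead, unless something else is named, barriers are counted from the minimum at the reactant end of the path and given in electronic energy, in the gas phase, at B3LYP-D3(BJ)/def2-SVP. For the bonds, by bond order is meant the Wiberg bond order in the IAO basis. The two bonds to watch are C9-C1 and C10-C4. At 4% of the stretch of the path in which the bonds change, the electronic energy at B3LYP-D3(BJ)/def2-SVP in the gas phase is 7.7 kcal/mol above the minimum at the reactant end of the path, with C9-C1 at 1.75 Å (bond order 0.86), C10-C4 at 1.65 Å (0.90).

Where on this stretch does the transition state lie? The transition state is reached at 44% of the stretch of the path in which the bonds change. Two energies belong to this saddle point. One is a 34.6 kcal/mol barrier at ωB97M-V/def2-TZVP//B3LYP-D3(BJ)/def2-SVP in the gas phase, in electronic energy, above the minimum at the reactant end of the path. The other, the barrier of the path itself, is a 27.7 kcal/mol barrier at B3LYP-D3(BJ)/def2-SVP in the gas phase, in electronic energy, above the minimum at the reactant end of the path. The blind forecast of 38.0 kcal/mol for the barrier in electronic energy above the minimum at the reactant end of the path at B3LYP-D3(BJ)/def2-SVP in the gas phase lies 10.3 kcal/mol over the calculated value. On the place of the saddle point, the blind forecast that the transition state would be central holds: at the transition state the two breaking bonds stand, on average, at 49% of their change in bond order; under 40% counts as early and over 60% as late, so it is central; the per cent of the stretch measures something else, the place on the way.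

Do C9-C1 and C10-C4 change together or one after the other? At the transition state, C9-C1 and C10-C4 are about equally far along. C9-C1 is half changed at 43% of the stretch of the path in which the bonds change, and C10-C4 is half changed at 46% of that stretch. The blind forecast that C9-C1 would change before C10-C4 along the path stays open: the calculation does not settle it. As for the form of the path, the forecast that the path would run in one stage holds: along the path the bonds change in one stage.

The bonds to look at here are C9-C1 and C10-C4. At 100% of the stretch of the path in which the bonds change, the electronic energy at B3LYP-D3(BJ)/def2-SVP in the gas phase is 6.3 kcal/mol above the minimum at the reactant end of the path, with C9-C1 at 2.62 Å (bond order 0.05), C10-C4 at 2.61 Å (0.05). The point at 100% of that stretch is not the path's end: its energy stands 14.2 kcal/mol above the minimum at the product end of the path. The calculation finds a -7.9 kcal/mol reaction energy at B3LYP-D3(BJ)/def2-SVP in the gas phase, in electronic energy, between the minima at the two ends of the path.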